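Look at the groups on the reacting atoms of this step, `C/[CH:3]=[C:9](\C)[O:4][B:6](C)C.C[CH:2]=[O:7]>>C[C@H:3]([C:9](C)=[O:4])[C@H:2](C)[O:7][B:6](C)C`: C3, C9 and C2 each carry a methyl group, and B6 carries two. As drawn, from left to right, this step is an aldol addition of a boron enolate to an aldehyde over a ring of six in which boron passes from the enolate's oxygen to the aldehyde's. What do you have on the left? One molecule is the boron enolate: C3 carries a hydrogen and is double-bonded to C9, while C9 is bonded to O4, and O4 to B6. The other is the aldehyde, where C2 carries a hydrogen and is double-bonded to O7. And on the right? You have one molecule, a ketone with its carbonyl carbon at C9 and a boron-bearing oxygen, O7, on C2. Which bonds are new? C3-C2 forms, joining the two carbon frameworks, and B6-O7 forms as well. Which bond is gone? O4-B6 breaks. What happens to the drawn double bonds? C9-O4 rises to a double bond, C3-C9 drops to a single bond, and O7-C2 drops to a single bond. What do you see at C3 and C2 on the right? Each is drawn as a stereocentre with a defined configuration. By reaction energy is meant the difference between the separate, relaxed molecules of the two sides; the geometries come from B3LYP-D3(BJ)/def2-SVP and stay the same at both levels; all energies are electronic energies in the gas phase. At B3LYP-D3(BJ)/def2-SVP this step's reaction energy is -30.1 kcal/mol; at B3LYP-D3(BJ)/def2-TZVP it is -25.5 kcal/mol, a shift of +4.6 kcal/mol. Among the 54 steps counted for this class, the median shift is +4.9 kcal/mol and eight of ten fall between +3.9 kcal/mol and +5.6 kcal/mol; among those counted, this step lies inside that span. For a further step in this class, add 4.9 kcal/mol to its reaction energy at B3LYP-D3(BJ)/def2-SVP to estimate the one at B3LYP-D3(BJ)/def2-TZVP, give or take 1.0 kcal/mol (how far that span reaches from its median); it is the shift's spread that the margin measures: how near either level comes to the true value is another matter. Worked on this step, -30.1 kcal/mol plus 4.9 kcal/mol makes -25.2 kcal/mol, where B3LYP-D3(BJ)/def2-TZVP gives -25.5 kcal/mol; the two values lie 0.3 kcal/mol apart, inside the margin.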